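In `O[C:8]1=[CH:4][C:5](=[O:1])[CH2:7]O1>>O[C:8]1([CH:4]=[C:5]=[O:1])O[CH2:7]1`, the bond to be made is C7-C8 and the bond to be broken is C7-C5.

The class of this step gathers steps that start from one molecule, drawn from two public data sets and recomputed at one level, in each of which, as here, a carbon-carbon bond forms, a carbon-carbon bond breaks, a carbon-carbon single bond becomes a double bond and a carbon-carbon double bond becomes a single bond. In the steps of one class the same bonds change and the same ones share an atom; the members have at most 10 non-hydrogen atoms.

What is the reactant? It is a five-membered ring of four carbons and one oxygen. Five atoms carry labels: C4, C5, C7, C8 and O1. The ring oxygen and the oxygen of the hydroxyl group carry none.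

What sits at the reacting atoms? C8 bears the hydroxyl group and the ring oxygen, and it stands in a double bond to C4. C4 carries one hydrogen. C5 is a carbonyl carbon, doubly bonded to O1 and singly bonded to C4 and C7. C7 is a methylene carbon between C5 and the ring oxygen.

Which other bonds change in the drawing? C5-C4 rises to a double bond, and C8-C4 drops to a single bond.

What is new in the product? A three-membered ring of C7, C8 and the ring oxygen has closed, and the five-membered ring is gone. C8 now bears four single bonds: to the hydroxyl group, the ring oxygen, C7 and C4. C5 now bears two double bonds and no hydrogen, and the open chain on C8 ends in O1.

What shape do the reacting atoms take at the saddle point? Four of the five labelled atoms form a ring there, and the other labelled atom lies outside it.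

The two barriers are taken from the minimum at the reactant end of the path; one level serves throughout, B3LYP-D3(BJ)/def2-SVP, for geometries and harmonic frequencies too; free energies are for an ideal gas at 1 atm, 298.15 K; in this class one molecule passes through the saddle point. To the electronic barrier are added the changes in zero-point energy and thermal enthalpy and the entropy term, which is minus the temperature times the change in entropy. -3.1 kcal/mol: that is the correction of this step, whose barrier is 76.5 kcal/mol in electronic energy and 73.4 kcal/mol in free energy. Taken alone the entropy term amounts to -0.4 kcal/mol; with one molecule, translation is kept and rotation nearly so, and what changes is vibration. In the 812 steps counted for this class the median correction is -2.1 kcal/mol, four in five from -3.8 kcal/mol to -0.1 kcal/mol; this step's correction lies inside that range. On a further step of the class take 2.1 kcal/mol off the electronic barrier and keep a margin of 2.0 kcal/mol: that held in at least four of five counted steps. Tried on this step: 76.5 kcal/mol with 2.1 kcal/mol taken off comes to 74.4 kcal/mol; the calculation gives 73.4 kcal/mol: 1.0 kcal/mol off, inside the margin.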